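`C[C:5](C)([OH:2])/[C:7](O)=[CH:6]/N`

Two bonds carry this rearrangement: C6-O2 forms and C5-O2 breaks. The hydroxyl group on O2 leaves one carbon and arrives at another within the same molecule.

The starting structure is `C[C:5](C)([OH:2])/[C:7](O)=[CH:6]/N`. In it C5 bears two methyl groups and the hydroxyl oxygen O2, and it is joined to C7. C7 carries a hydroxyl group of its own and is drawn with a double bond to C6, the carbon that holds the amino group. The product is `C[C:5](C)=[C:7](O)[C@@H:6](N)[OH:2]`. There O2 stands on C6, next to the amino group, and the double bond is drawn between C5 and C7. In the drawings C7-C6 drops to a single bond and C5-C7 rises to a double bond.

What ring do the reacting atoms make while O2 is on its way? O2, C5, C7 and C6 are the atoms involved, and at the transition state they form a ring of four atoms.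

Three things remain open. Where do the atoms stand at the start of the stretch in which the bonds change, and where near its end? Do the two bonds to O2 change together or one after the other? How high is the barrier?

Two conventions come before any answer. On energies, what follows is electronic energy at B3LYP-D3(BJ)/def2-SVP in the gas phase wherever nothing else is named, with each barrier counted from the minimum at the reactant end of the path. On bonding, by bond order is meant the Wiberg bond order in the IAO basis.

The place to look at the start of the stretch is O2 and its distances to the two carbons between which it travels. The calculation finds that at 2% of the stretch of the path in which the bonds change the electronic energy at B3LYP-D3(BJ)/def2-SVP in the gas phase is 21.0 kcal/mol above the minimum at the reactant end of the path, with C6-O2 at 2.49 Å (bond order 0.03), C5-O2 at 1.57 Å (0.86).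

The next thing to watch is the same pair of distances on the product side of the path, where O2 has C6 as its partner. There, at 75% of that stretch the energy is 43.5 kcal/mol, with C6-O2 at 1.94 Å (bond order 0.59), C5-O2 at 2.47 Å (0.08).

Where between these two points does the transition state lie? In the calculation, the transition state lies at 48% of the stretch of the path in which the bonds change.

Do the two bonds to O2 change together or one after the other? As for the sequence, along the path C6-O2 lags behind C5-O2.

How high is the barrier for moving the hydroxyl group across this ring of four atoms? The computed path has a barrier in electronic energy above the minimum at the reactant end of the path at B3LYP-D3(BJ)/def2-SVP in the gas phase that comes to 57.1 kcal/mol. A single-point energy on the same geometries yields a barrier in electronic energy above the minimum at the reactant end of the path at ωB97M-V/def2-TZVP//B3LYP-D3(BJ)/def2-SVP in the gas phase that comes to 56.9 kcal/mol.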